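`CC(C)/[CH:8]=[S+:4]/[O-:6].Fc1ccccc1[CH:9]=[CH2:2]`

C8-C2 and O6-C9 are the bonds to be made in `CC(C)/[CH:8]=[S+:4]/[O-:6].Fc1ccccc1[CH:9]=[CH2:2]>>CC(C)[C@@H:8]1[S:4][O:6][C@@H:9](c2ccccc2F)[CH2:2]1`. The step drawn here, read from left to right, is a 1,3-dipolar cycloaddition of a sulfine (a thiocarbonyl oxide) to an alkene. This sulfine has two forms, and this step starts from the one with the larger group on carbon across from the oxygen; its barrier and reaction energy count from that form alone. One molecule is the sulfine: C8 carries one hydrogen and an isopropyl group and is double-bonded to S4, and S4 is bonded in turn to O6. As drawn, S4 bears a formal positive charge and O6 a formal negative charge. The other molecule is a terminal alkene with the double bond C2-C9. C2 is a methylene end with two hydrogens, and C9 carries one hydrogen and a phenyl ring, with a fluorine on the ring position ortho to the carbon attached to C9. The new bond C8-C2 ties the methylene end to the sulfine carbon, and the new bond O6-C9 ties the sulfine oxygen to the carbon that bears the fluorinated ring. C8-S4 drops to a single bond, and C2-C9 drops to a single bond. At the saddle point the reacting atoms form a ring of five atoms, and the transition state is exo. The product is a saturated five-membered ring in which sulfur and oxygen are neighbours, and neither S4 nor O6 carries a formal charge. C2 is a ring methylene between C8 and C9. C8, with its isopropyl group and one hydrogen, and C9, with its fluorinated phenyl ring and one hydrogen, are both stereocentres, each drawn with a defined configuration. Every barrier here is an electronic energy at B3LYP-D3(BJ)/def2-SVP; barriers are heights above the separated molecules; nothing was optimised in a solvent model: the gas-phase geometries are kept, and the energy in such a model is computed on them as they are. From the gas phase to a conductor-like polarizable continuum model of toluene this step's barrier goes from 5.4 kcal/mol to 6.3 kcal/mol; that makes a shift of +0.9 kcal/mol. Across the 492 steps counted in this class, a median shift of +1.3 kcal/mol is found, and a span of +0.7 kcal/mol to +1.9 kcal/mol for eight of ten; this step is one of the counted; it lies within that span. As for a further step of this class, the barrier in the gas phase plus 1.3 kcal/mol serves as the estimate of the one in the conductor-like model of toluene, in most cases within 0.6 kcal/mol (so far does the span reach from its median); the margin speaks of the shift alone and leaves open whether the continuum model is right. With this step's own numbers the rule reads 5.4 kcal/mol plus 1.3 kcal/mol, or 6.7 kcal/mol; the barrier computed in the conductor-like model of toluene is 6.3 kcal/mol, so that 0.4 kcal/mol lies between the two, inside the margin; the barrier in the gas phase, left as it is, lies 0.9 kcal/mol from the value computed in the conductor-like model of toluene.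

How often such an estimate holds was counted on some computed cases of the class; for further cases it may hold less often.

A basis as small as def2-SVP describes oxidised sulfur poorly. On the same geometries the more reliable ωB97M-V/def2-TZVP gives this step a gas-phase barrier of 17.5 kcal/mol.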